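What lay before the forecaster was a pair of drawn structures, the list of bonds that change, and the question to be answered. No energy, no length and no bond order of the calculation was at hand. The reaction as drawn is `[CH:6]#[N+:3][CH2-:9].COC(=O)[C:2](OC(C)=O)=[CH2:4]>>COC(=O)[C@@:2]1(OC(C)=O)[CH2:9][N:3]=[CH:6][CH2:4]1`, and partner A is `[CH:6]#[N+:3][CH2-:9]`, which bears N3, C6 and C9, and partner B is `[CH2:4]=[C:2](OC(C)=O)C(=O)OC`, which bears C2 and C4.

What can be read off the drawing? C6-C4 forms and C9-C2 forms, so a ring closes. The product ring has five members and holds one nitrogen atom. In partner A the nitrogen N3 stands between C6 and C9, with a formal positive charge on N3 and a formal negative charge on C9. In partner B, C2 carries both the ester group and the acetoxy group, and C4 is a plain methylene end.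

How did the forecast run from there? The forecaster reasoned that partner A belongs to a very reactive kind of dipole and that an electron-poor alkene would speed it further. It reasoned that the barrier should be low, being the cost of bending the linear dipole, and that early bonding would offset part of that cost. A low barrier together with a strongly energy-releasing ring closure should, in the forecaster's view, mean an early transition state with long forming bonds. The forecaster expected the contact at the unsubstituted C4 to be the tighter one. It thought that the approach of C9 to the doubly substituted C2 would be kept at a longer distance by the two oxygen-bearing groups and by a weaker orbital match.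

Where do the two carbon-carbon contacts stand at the saddle point? The optimised structure, with the carbonyl group of the methyl ester s-cis to the reacting double bond, has C6-C4 at 2.30 Å at the transition state. On this contact, the forecast of 2.20 Å for C6-C4 was 0.10 Å too short, which counts as a hit. The other contact appears as C9-C2 at 2.62 Å. The forecast of 2.60 Å for C9-C2 was 0.02 Å too short, which counts as a hit. For scale, the ring once closed has C6-C4 at 1.51 Å at the product end of the path and C9-C2 at 1.56 Å.

How much bonding goes with these distances? A word on the measures used: the charges are IAO charges and the bond orders are of Wiberg's kind, in the IAO basis, at B3LYP-D3(BJ)/def2-SVP. By these measures C6-C4 has made 27% of its change in bond order at the transition state, and C9-C2 has made 15% of its change in bond order. The bonds already present have a C4-C2 bond order of 1.59 and an N3-C9 bond order of 1.51. Over the new pair, on average the two forming bonds stand at 21% of their change in bond order. As to the place of the saddle point on the path, the blind forecast that the transition state would be early holds: the transition state is early.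

What do the frontier orbitals of the two molecules look like? In the calculation, the gap from the HOMO of partner A to the LUMO of partner B at B3LYP-D3(BJ)/def2-SVP, 4.4 eV, is smaller than the gap from the HOMO of partner B to the LUMO of partner A at B3LYP-D3(BJ)/def2-SVP, 7.1 eV.

How much energy does ring closure set free, and how high is the climb to it? The convention comes before the values: energies are given in electronic energy at ωB97M-V/def2-TZVP//B3LYP-D3(BJ)/def2-SVP in the gas phase, unless something else is named, and a barrier is counted from the separated molecules. The ring closure comes with a reaction energy of -79.1 kcal/mol in electronic energy between the separate, relaxed molecules of the two sides at ωB97M-V/def2-TZVP//B3LYP-D3(BJ)/def2-SVP in the gas phase. A continuum of acetonitrile was tried as well: going from the gas phase to the SMD (solvation model based on density) continuum model of acetonitrile at B3LYP-D3(BJ)/def2-SVP, in electronic energy, moves the barrier, counted from the separated molecules, by 0.1 kcal/mol, which counts as about the same. Several functionals were applied to the same geometries, and the barrier in electronic energy above the separated molecules in the gas phase, always with the saddle point and the minima on both sides as optimised at B3LYP-D3(BJ)/def2-SVP, comes to -1.1 kcal/mol at B3LYP-D3(BJ)/def2-SVP, 0.8 kcal/mol at B3LYP-D3(BJ)/def2-TZVP, -0.7 kcal/mol at M06-2X/6-31G(d), -0.6 kcal/mol at PBE0-D3(BJ)/def2-TZVP and 2.1 kcal/mol at ωB97M-V/def2-TZVP. Concerning the height of the barrier, the blind forecast of 8.0 kcal/mol for the barrier in electronic energy above the separated molecules at ωB97M-V/def2-TZVP//B3LYP-D3(BJ)/def2-SVP in the gas phase was 5.9 kcal/mol too high.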